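Which bonds change when this ylide comes apart, and what sits at the reacting atoms?

Start with the groups around the reacting atoms in the drawing: `C[C@@H:6]([CH3:5])[N+:7](C)(C)[CH-:4]C#N>>C[CH:6]=[CH2:5].C[N:7](C)[CH2:4]C#N`. The step drawn here, read from left to right, is an alpha',beta elimination of a free ammonium ylide over five centres, the ylide carbon taking the beta hydrogen, giving an alkene and a tertiary amine.

The reactant carries both formal charges on neighbouring atoms: the positive charge on N7 and the negative charge on C4. Besides C4, N7 bears two methyl groups and C6. C4 also bears the cyano group and one hydrogen. C6 holds one hydrogen, a methyl group and C5, and C5 is a methyl carbon with H5 among its three hydrogens. H5 passes from C5 to C4: H5-C5 breaks and H5-C4 forms. C6-N7 breaks as well, and C5-C6 rises to a double bond. The alkene is `C=CC`. The tertiary amine is `C[N:7](C)[CH2:4]C#N`, a neutral molecule in which C4 bears two hydrogens and the cyano group.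

All barriers rest on electronic energies from B3LYP-D3(BJ)/def2-SVP; every structure stays as optimised in the gas phase; a solvent model changes the energy alone; barriers are heights above the reactant at its lowest located minimum. This step's barrier is 19.5 kcal/mol in a conductor-like polarizable continuum model of acetonitrile and 20.5 kcal/mol in the SMD (solvation model based on density) continuum model of acetonitrile, a shift of +1.0 kcal/mol with the change of model. Across the 35 steps counted in this class, the barrier shifts by a median of +1.5 kcal/mol, in eight of ten steps by +1.0 kcal/mol to +1.7 kcal/mol; this step belongs to those counted and lies at the lower edge of that span. As for a further step of this class, the estimate of the barrier in the SMD model of acetonitrile is the value in the conductor-like model of acetonitrile plus 1.5 kcal/mol, plus or minus 0.5 kcal/mol, the span's greatest distance from the median; no error of a continuum model is in that margin, only the spread of the shift. Carried out on this step, the rule gives 19.5 kcal/mol plus 1.5 kcal/mol, that is 21.0 kcal/mol; in the SMD model of acetonitrile the calculation finds 20.5 kcal/mol, and that leaves 0.5 kcal/mol, inside the margin; without the 1.5 kcal/mol of the rule the gap is 1.0 kcal/mol. On the same geometries the more reliable ωB97M-V/def2-TZVP puts this step's gas-phase barrier 11.8 kcal/mol higher than B3LYP-D3(BJ)/def2-SVP does.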